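Two bonds have to be made, and the labels of `C[C:1](=[O:4])[C:9](c1ccco1)=[C:3]=[O:10].C[C:2]#[CH:7]>>C[c:1]1[o:4][c:2](C)[cH:7][c:3](=[O:10])[c:9]1-c1ccco1` name them. As drawn, from left to right, this step is a [4+2] cycloaddition of an alpha-oxoketene with an alkyne to a 4H-pyran-4-one. One reactant is the ketene, in which C9 is double-bonded to C3 and C3 is double-bonded to O10. C9 also bears a furyl group, joined through the furan carbon next to the furan oxygen, and an acetyl group, whose carbonyl carbon is C1 and whose oxygen is O4. The other reactant is propyne: C2 carries the methyl group, C7 carries the hydrogen, and a triple bond joins them. O4-C2 forms between the acetyl oxygen and the methyl-bearing alkyne carbon. C3-C7 forms between the ketene carbon that bears O10 and the alkyne carbon that bears the hydrogen. No bond breaks outright. C1-O4 drops to a single bond, C9-C3 drops to a single bond, C1-C9 rises to a double bond, and C2-C7 drops to a double bond. The product is a six-membered ring running O4, C2, C7, C3, C9, C1 and back to O4, with methyl groups on C1 and C2, the furyl group on C9, and O10 as the carbonyl oxygen on C3. A solvent model enters by single points alone, on the geometries optimised in the gas phase; barriers are told in electronic energy, at B3LYP-D3(BJ)/def2-SVP; as its zero a barrier has the separated molecules. The barrier of this step is 14.1 kcal/mol in the gas phase, 14.8 kcal/mol in a conductor-like polarizable continuum model of toluene: a change of +0.7 kcal/mol. In the class as counted, 277 steps, the shift of the barrier has +1.4 kcal/mol as its median and +0.8 kcal/mol to +1.8 kcal/mol as the span of eight in ten; this step, itself counted, lies below that span. With a further step of the class in view, add 1.4 kcal/mol to its barrier in the gas phase to estimate the one in the conductor-like model of toluene; the margin on that is 0.6 kcal/mol, the farthest that the span runs from its median; no error of a continuum model is in that margin, only the spread of the shift. On the present step 14.1 kcal/mol plus 1.4 kcal/mol comes out at 15.5 kcal/mol; the calculation in the conductor-like model of toluene gives 14.8 kcal/mol, a distance of 0.7 kcal/mol, outside the margin; the barrier in the gas phase, left as it is, lies just as far from the value computed in the conductor-like model of toluene, 0.7 kcal/mol.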